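The forecaster thought first of a shift of one ring carbon across an enone. The drawn structures show what has to happen. In the reactant `C[C:5]1=[CH:6][C:4](=O)[CH:7](C)C1`, C7 carries a methyl group and is bonded to the carbonyl carbon C4, while C5 carries a methyl group of its own and is joined to C6 by a double bond. In the product `C[C:5]1([CH:6]=[C:4]=O)C[CH:7]1C`, C7-C4 breaks and C7-C5 forms. The five-membered ring of the reactant is thereby replaced by a three-membered ring, and C4 keeps only C6 and the oxygen as neighbours.

The forecaster reasoned that the reactant is a conjugated and comfortable ring ketone. It reasoned that the product pays for a small ring and for a ketene. The forecaster judged the ketene a poorer way of holding a carbonyl group than the conjugated ketone. The reaction was therefore expected to cost energy. The forecaster inferred that the transition state should stand late and look like the product. The new bond from C7 to C5 was expected to be fairly advanced there, and the old bond from C7 to C4 was expected to be clearly broken. The breaking bond would thus be stretched beyond the forming one. The forecaster also argued that a shift of this kind has an intrinsic cost of its own, and that this cost should join the instability of the product in the barrier.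

The geometry comes before the energies. At the saddle point the reacting atoms C4, C5, C6 and C7 form a ring of four atoms, and the path runs in one stage. The forming bond is taken up at once: the optimised structure has a C7-C5 distance of 2.06 Å at the transition state, against a C7-C5 distance of 1.52 Å at the product end of the path. The blind forecast of 2.00 Å for C7-C5 at the transition state was 0.06 Å too short, which counts as a hit. The breaking bond starts from a C7-C4 distance of 1.54 Å at the reactant end of the path, and the saddle point shows a C7-C4 distance of 2.33 Å at the transition state. For this second length, the forecast of 2.20 Å for C7-C4 was 0.13 Å too short, which counts as a hit.

How far the two bonds have come is a question of bond orders; bond orders are Wiberg bond orders in the IAO basis and charges are IAO charges, at B3LYP-D3(BJ)/def2-SVP. By this count, C7-C5 has made 49% of its change in bond order at the transition state, and C7-C4 has made 71% of its change in bond order. In the calculation, the two forming and breaking bonds have made 60% of their change in bond order on average. On the place of the saddle point along the path, the blind forecast that the transition state would be late holds: the transition state is late.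

The energies remain. Here energies are given in electronic energy at M06-2X/def2-TZVP//B3LYP-D3(BJ)/def2-SVP in the gas phase, unless something else is named, and a barrier is counted from the minimum at the reactant end of the path. The two ends of the path are separated by a reaction energy in electronic energy between the minima at the two ends of the path at M06-2X/def2-TZVP//B3LYP-D3(BJ)/def2-SVP in the gas phase that comes to 31.6 kcal/mol. The climb to the saddle point comes out as a barrier of 84.1 kcal/mol in electronic energy above the minimum at the reactant end of the path at M06-2X/def2-TZVP//B3LYP-D3(BJ)/def2-SVP in the gas phase. The blind forecast of 55.0 kcal/mol for the barrier in electronic energy above the minimum at the reactant end of the path at M06-2X/def2-TZVP//B3LYP-D3(BJ)/def2-SVP in the gas phase was 29.1 kcal/mol too low.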